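Notes on `[OH-:3].CC(C)C[S@+:5](C)[CH3:9]>>[OH:3][CH3:9].CC(C)C[S:5]C`: two bonds to track, O3-C9, which forms, and C9-S5, which breaks.

Left side first. O3 is the oxygen of hydroxide, `[OH-]`: one oxygen, one hydrogen, a formal minus charge. The other reactant is the cation `CC(C)C[S@+:5](C)[CH3:9]`. S5 has a formal plus charge and three carbon groups on it, namely two methyl groups and a branched chain of four carbons, attached through its methylene end. C9 is one of the two methyl groups, so it is a carbon with three hydrogens and S5 as its one heavy neighbour.

Right side. O3 and C9 now belong to methanol, `[CH3:9][OH:3]`, and S5 belongs to the sulfide `C[S:5]CC(C)C`, which keeps the other methyl group and the branched chain. Charges: minus on O3 and plus on S5 at the start, and both products are neutral. C9 is the carbon that changes partner, from S5 to O3, and every other bond stays as drawn.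

The step drawn here, read from left to right, is a bimolecular nucleophilic substitution at an onium salt by an anion.

Housekeeping: what follows is electronic energy at B3LYP-D3(BJ)/ma-def2-SVP (with p functions on hydrogen) in a conductor-like polarizable continuum model of acetonitrile, with each barrier counted from the complex of the two partners, wherever nothing else is named; the geometries were optimised in that medium too. For the bonds, the charges are IAO charges and the bond orders are of Wiberg's kind, in the IAO basis. The path has a single stage.

Three things are open now: where the transition state lies, how far the bonds have changed there, and how high it stands.

Where does the transition state lie? 40% of the stretch of the path in which the bonds change lies before the transition state. How far have the two changing bonds moved by then, in bond order? The two forming and breaking bonds have made 37% of their change in bond order at the transition state, on average: by that measure (under 40% early, over 60% late) it is early; where it lies on the way, in per cent of the stretch, is another measure. How high does it stand? The climb to it comes out as an 11.8 kcal/mol barrier above the complex of the two partners, in electronic energy at B3LYP-D3(BJ)/ma-def2-SVP (with p functions on hydrogen) in a conductor-like polarizable continuum model of acetonitrile. Beside that stands an 11.7 kcal/mol barrier above the complex of the two partners, in electronic energy at ωB97M-V/def2-TZVP//B3LYP-D3(BJ)/ma-def2-SVP (with p functions on hydrogen) in a conductor-like polarizable continuum model of acetonitrile.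

Now along the path, from the reactant end, keeping an eye on C9. Take C9 and its distances to O3 and S5: 49% into the stretch of the path in which the bonds change, the electronic energy at B3LYP-D3(BJ)/ma-def2-SVP (with p functions on hydrogen) in a conductor-like polarizable continuum model of acetonitrile stands at 10.9 kcal/mol above the complex of the two partners; O3-C9 is 2.06 Å long (bond order 0.44), C9-S5 is 2.26 Å long (0.48). Then the same three atoms, O3, C9 and S5, once more: 99% into that stretch the energy stands at -24.3 kcal/mol; O3-C9 is 1.49 Å long (bond order 0.91), C9-S5 is 2.72 Å long (0.05).

From the point at 99% of that stretch the energy has 10.5 kcal/mol yet to fall to the minimum at the product end of the path. The calculation gives a reaction energy that comes to -34.8 kcal/mol between the minima at the two ends of the path, in electronic energy at B3LYP-D3(BJ)/ma-def2-SVP (with p functions on hydrogen) in a conductor-like polarizable continuum model of acetonitrile.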